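The bonds to make and break are read from the drawn reaction `C1CC[C:4]([N-:8][N+:2]#[C:1]C2CC2)=[C:10]([CH3:3])C1>>C1CC/[C:4](=[N:8]/[N:2]=[CH:1]/C2CC2)[C:10](=[CH2:3])C1`: H3-C1 is made and H3-C3 is broken. As drawn, from left to right, this step is a [1,6] shift of hydrogen from a methyl group, cis to the dipole on the far carbon of the vinyl group, to the nitrile carbon of an N-vinyl nitrile imine, giving an azine. This shift is one of two rival steps of this nitrile imine, and this calculation does not show it to beat the other, ring closure to a 4H-pyrazole. The reactant `[CH3:3][C:10]1=[C:4]([N-:8][N+:2]#[C:1]C2CC2)CCCC1` is built on a six-membered carbon ring, and the one double bond of that ring is C10-C4. C4 carries the nitrile imine through N8, which bears the formal negative charge. N2 bears the formal positive charge and is joined to C1 by a triple bond. C1 carries a cyclopropyl group and, in the reactant, no hydrogen. C10, the ring neighbour of C4, carries the methyl group whose carbon is C3 and which holds H3. The product `[CH2:3]=[C:10]1CCCC/[C:4]1=[N:8]/[N:2]=[CH:1]/C1CC1` is a neutral azine, and the formal charges on N8 and N2 are gone. C1 there carries the former H3, the cyclopropyl group and a double bond to N2, the remnant of the triple bond N2-C1. C4-N8 rises to a double bond. C10-C4 drops to a single bond. C3-C10 rises to a double bond, which makes C3 a methylene end on the ring. A reaction energy is the difference between the reactant and the product, each at its lowest located minimum; the geometries come from B3LYP-D3(BJ)/def2-SVP and stay the same at both levels; all energies are electronic energies in the gas phase. From B3LYP-D3(BJ)/def2-SVP to ωB97M-V/def2-TZVP this step's reaction energy goes from -17.6 kcal/mol to -25.6 kcal/mol: a shift of -8.0 kcal/mol. Within the class, over 99 counted steps, the median shift is -7.2 kcal/mol, with eight of ten between -8.6 kcal/mol and -5.9 kcal/mol; this step, one of those counted, lies inside that span. On a further step of the class, the reaction energy at ωB97M-V/def2-TZVP is estimated as the one at B3LYP-D3(BJ)/def2-SVP less 7.2 kcal/mol, usually to within 1.4 kcal/mol, that span's farthest reach from its median; such a margin covers the move from one level to the other and says nothing of the error left at the second. On this step: -17.6 kcal/mol less 7.2 kcal/mol gives -24.8 kcal/mol; the calculation at ωB97M-V/def2-TZVP has -25.6 kcal/mol; the difference, 0.8 kcal/mol, is inside the margin; without the median shift the two values lie 8.0 kcal/mol apart.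

How often such an estimate holds was counted on some computed cases of the class; for further cases it may hold less often.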